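The forecaster judged the carbon bearing the bromine to be a primary benzylic centre. The labelled reaction is `c1c(Br)c(ccc1Cl)O[C@H](Cc1ccccc1)[C:2]([O-:9])=O.[CH2:6]([Br:8])c1ccc(F)cc1>>O=[C:2]([C@@H](Cc1ccccc1)Oc1ccc(cc1Br)Cl)[O:9][CH2:6]c1ccc(F)cc1.[Br-:8]`. The carboxylate on the left is the substrate, and the other reactant is the fluorobenzyl bromide. In the drawing O9-C6 forms and C6-Br8 breaks, and the products are an ester and a bromide ion. In kind, the step is a displacement of halide from an alkyl halide by a carboxylate.

The forecaster pictured a single backside attack of O9 on C6, with bromide expected to leave from the opposite side. The forecaster reasoned that the two partners would be held together as an ion-dipole adduct. Reaching the transition state should cost part of that attraction, so a real barrier should remain even for a step expected to release energy. The forecaster judged the carboxylate a fairly weak, delocalised nucleophile. The neighbouring aryloxy group should make it somewhat less basic and should raise the barrier slightly. The benzylic ring was thought to help by conjugation with the transition state. Bromide should be a good leaving group, and the neutral ester should be much more stable than the ionic partners. The forecaster assumed that the free-energy correction would be small for partners that are bound to each other. The transition state should be somewhat early for a step expected to release energy, yet the forecaster expected both partial bonds to be long in a benzylic displacement. It reasoned that C6-Br8 would be stretched well past its normal length. It expected O9-C6 to remain long compared with the finished ester bond.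

A neural network potential named OrbMol v2 supplied energies and geometries. Counting starts at the partners' complex, with gas-phase free energy (low modes after Grimme, 1 atm and 298 K), where nothing else is named. The step has a barrier of 14.0 kcal/mol. The blind guess of 12.0 kcal/mol for the barrier ended up 2.0 kcal/mol too low. The barrier comes from a single starting conformer.

Bond orders (Wiberg) and charges come from GFN2-xTB. Between the partners, the substrate has given up charge at the transition state, and the fluorobenzyl bromide has taken up charge at the transition state. In the computed structure one finds O9-C6 with a bond order of 0.27 at the saddle, C6-Br8 with a bond order of 0.51 and C2-O9 with a bond order of 1.43. The optimised geometries give O9-C6 of length 2.06 Å at the transition state and an O9-C6 distance of 1.47 Å at the end of the path. The blind forecast of 2.02 Å for O9-C6 at the saddle turned out 0.04 Å too short. On the carbon-bromine side, the calculation finds C6-Br8 of length 1.98 Å at the reactant end and a C6-Br8 distance of 2.47 Å at the saddle. The guess of 2.37 Å for C6-Br8 ended up 0.10 Å too short. The potential aims to copy ωB97M-V in def2-TZVPD.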